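`FC(F)(F)[C@H:8]1[CH:1]=[N:6][CH2:4]1`

How far has the C8-C4 bond stretched when this ring opens at its saddle point, and what does the climb there cost? The step is drawn as `FC(F)(F)[C@H:8]1[CH:1]=[N:6][CH2:4]1>>FC(F)(F)/[CH:8]=[CH:1]/[N:6]=[CH2:4]`. The step drawn here, read from left to right, is a four-electron ring opening of a 1-azetine. The reactant is a ring of four atoms with one carbon-nitrogen double bond. C8 bears the trifluoromethyl group and a hydrogen, and it is joined to C1 and C4. C4 is a methylene carbon joined to N6. Reading across the arrow, C8-C4 breaks, C8-C1 rises to a double bond, N6-C4 rises to a double bond, and C1-N6 drops to a single bond. This leaves an open chain with two double bonds, and the trifluoromethyl group stays on C8. What, then, does the structure look like at the top of the path, and do all four bonds move at one pace?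

The optimised structures have a C8-C4 distance of 1.56 Å at the reactant end of the path and a C8-C4 distance of 2.11 Å at the transition state. To follow the other changes, a measure of bonding is needed: bond orders are Wiberg bond orders in the IAO basis and charges are IAO charges, at B3LYP-D3(BJ)/def2-SVP. The saddle point has a C8-C4 bond order of 0.58 at the transition state, and C8-C4 has made 43% of its change in bond order. The remaining bonds show a C8-C1 bond order of 1.30, an N6-C4 bond order of 1.36 and a C1-N6 bond order of 1.62. The saddle point is central, and the path has a single stage.

How is electron density shared between the two carbons that are parting? The calculation assigns a charge of -0.20 e on C8 at the reactant end of the path and a charge of -0.26 e on C8 at the transition state. The methylene end has a charge of -0.12 e on C4 at the reactant end of the path and a charge of -0.08 e on C4 at the transition state.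

How high is the climb to this structure? Here, barriers are counted from the reactant at its lowest located minimum; unless something else is named they are given in electronic energy, in the gas phase, at PBE0-D3(BJ)/def2-TZVP//B3LYP-D3(BJ)/def2-SVP. On this footing the ring opening requires a 36.1 kcal/mol barrier in electronic energy above the reactant at its lowest located minimum at PBE0-D3(BJ)/def2-TZVP//B3LYP-D3(BJ)/def2-SVP in the gas phase. Does a surrounding medium change the height? Going from the gas phase to the SMD (solvation model based on density) continuum model of acetonitrile at B3LYP-D3(BJ)/def2-SVP, in electronic energy, raises the barrier, counted from the reactant at its lowest located minimum, by 1.2 kcal/mol. Where does the step end? The open chain lies at a -2.9 kcal/mol reaction energy in electronic energy between the separate, relaxed molecules of the two sides at PBE0-D3(BJ)/def2-TZVP//B3LYP-D3(BJ)/def2-SVP in the gas phase.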